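A: In `c1cc([C@H:6]([CH2:5][CH:9]=[CH2:1])[CH:7]=[CH2:3])co1>>c1cc(/[CH:6]=[CH:7]\[CH2:3][CH2:1][CH:9]=[CH2:5])co1` the bonds to settle are C1-C3, which forms, and C5-C6, which breaks.

B: Where do those atoms sit in the reactant?

A: C6 is the stereocentre. It carries a hydrogen, the furan ring, a vinyl group made of C7 and C3, and an allyl group made of C5, C9 and C1. So C1 and C3 are two methylene ends, and C5-C6 is the single bond in the middle of the chain C1, C9, C5, C6, C7, C3.

B: A chain of six carbons with a double bond at each end, then. What becomes of those double bonds?

A: C1-C9 drops to a single bond, and C7-C3 drops to a single bond. C9-C5 rises to a double bond, and C6-C7 rises to a double bond. This is a Cope rearrangement.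

B: And the furan ring?

A: It takes no part in the bond changes. The ring of five atoms stays as drawn, attached to C6.

B: What does the product look like from C6?

A: C6 now bears one hydrogen, the furan ring and C7, and the double bond to C7 is drawn cis, with the furan ring and C3 on one side. The product has no stereocentre. Its chain runs C6, C7, C3, C1, C9, C5, again with a double bond at each end. C1 and C3 begin as methylene ends of double bonds and finish as two methylene carbons joined to each other. C5 stays a methylene carbon and becomes a terminal one.

B: What shape do these atoms take on the way across?

A: At the transition state the reacting atoms form a ring of six atoms, a chair.

B: How high is the barrier of this step?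

A: Each number in a solvent rests on single points at the gas-phase geometries, in electronic energy at B3LYP-D3(BJ)/def2-SVP, and is set against the gas phase; the barrier is counted from the minimum at the reactant end of the path; up to 0.5 kcal/mol counts as about the same. The calculation finds for this step a barrier of 29.7 kcal/mol in the gas phase.

B: In the conductor-like model acetonitrile lowers the barrier by 0.2 kcal/mol and toluene lowers it by 0.1 kcal/mol: both count as about the same as in the gas phase.

A: In SMD acetonitrile lowers the barrier by 0.5 kcal/mol and toluene lowers it by 0.3 kcal/mol: both count as about the same as in the gas phase.

B: For each solvent the two continuum models, the conductor-like one and SMD, give barriers within 0.5 kcal/mol of each other.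

A: The charges are IAO charges. The labelled atoms are the six chain carbons C1, C9, C5, C6, C7 and C3, and at them C1-C3 forms, C5-C6 breaks, C9-C5 and C6-C7 rise to double bonds, and C1-C9 and C7-C3 drop to single bonds.

B: The labelled atoms bear about as much charge, whatever its sign, at the transition state as at the reactant end of the path. In every 100 steps computed alike whose labelled atoms bear about as much charge, signs aside, at the transition state, acetonitrile in the conductor-like model lowers the barrier in 51, raises it in 16 and leaves it about the same in 33: this step belongs to the 33 with about the same barrier; in SMD acetonitrile leaves this step's barrier about the same. This step's gas-phase barrier is better taken from ωB97M-V/def2-TZVP, which on the same geometries gives 36.8 kcal/mol.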